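`CC(=O)O[C+]([CH:5]=[CH2:8])[CH:7]=[CH2:1]>>CC(=O)OC1=[CH:7][CH2:1][CH2:8][CH+:5]1`

`Fc1ccc([C+]([CH:5]=[CH2:8])[CH:7]=[CH2:1])cc1>>Fc1ccc(C2=[CH:7][CH2:1][CH2:8][CH+:5]2)cc1`

As drawn, from left to right, either reaction is a 4 pi electrocyclic ring closure of a pentadienyl cation.

Single change between the two structures: the group on the central carbon of the five-carbon chain. In the acetoxy member that group is acetoxy, bound through its ester oxygen; in the 4-fluorophenyl member it is a benzene ring, bound through the ring carbon opposite the fluorine. Nothing else differs. Each reactant is a cation with the formal plus charge on that central carbon, and two arms leave it: C5 double-bonded to C8, and C7 double-bonded to C1. C8 and C1 are the terminal methylene carbons.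

Same bond changes in both reactions. C8-C1 forms, and no bond breaks. C8-C5 drops to a single bond. C7-C1 drops to a single bond. The bond from the central carbon to C7 is drawn double on the product side, and the formal plus charge is drawn on C5.

Position of the changed group: it sits on neither end of the new bond. Its carbon is next to C5 and C7, and two bonds away from C8 and from C1.

Each product is a five-membered all-carbon ring cation with one ring double bond, and the group stays on a ring carbon.

The geometries come from B3LYP-D3(BJ)/def2-SVP for both levels; gaps of 1.0 kcal/mol or less are left uncalled; the kind of energy and the medium stay the same throughout: electronic energy, in the gas phase; the zero of both barriers is the reactant at its lowest located minimum.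

For the acetoxy member the barrier at B3LYP-D3(BJ)/def2-SVP is 14.0 kcal/mol, for the 4-fluorophenyl member it is 14.9 kcal/mol; the gap, 0.9 kcal/mol, is too close to call.

At B3LYP-D3(BJ)/def2-TZVP the calculation gives 13.5 kcal/mol for the acetoxy member and 15.0 kcal/mol for the 4-fluorophenyl member; the gap is 1.5 kcal/mol, and the lower barrier is the acetoxy member's.

Going from B3LYP-D3(BJ)/def2-SVP to B3LYP-D3(BJ)/def2-TZVP, the barrier of the acetoxy member moves by -0.5 kcal/mol, that of the 4-fluorophenyl member by +0.1 kcal/mol; with its sign, as the 4-fluorophenyl member's barrier less the acetoxy member's, the gap reads +0.9 kcal/mol and then +1.5 kcal/mol: a move of 0.6 kcal/mol.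

Across 72 counted pairs of 38 reactions in this class, a barrier's move has a median size of 0.2 kcal/mol, a gap's move one of 0.3 kcal/mol, and eight of ten gaps move by no more than 0.7 kcal/mol; 61 of the pairs have a gap that is called at B3LYP-D3(BJ)/def2-SVP: at B3LYP-D3(BJ)/def2-TZVP the order is kept in 59 of these, turned round in none and too close to call in 2; this pair is among those counted.

When a further pair of the class is taken up, take the gap at B3LYP-D3(BJ)/def2-SVP as the estimate of the gap at B3LYP-D3(BJ)/def2-TZVP, usually to within 0.7 kcal/mol; a barrier by itself moves by 0.2 kcal/mol in the median, no further than a gap (0.3 kcal/mol); these numbers are on the change of level alone, not on how true either level is.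

The gap of this pair moves by 0.6 kcal/mol, which lies within the 0.7 kcal/mol that covers eight cases of ten; at B3LYP-D3(BJ)/def2-SVP the two are too close to call; at B3LYP-D3(BJ)/def2-TZVP the acetoxy member has the lower barrier.

How often such an estimate holds was counted on some computed cases of the class; for further cases it may hold less often.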